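`CC(=O)Oc1cccc(-[c:5]2[n:9][s:2][c:7](=O)[o:8]2)c1`

C5-O8 and S2-C7 are the bonds that have to break in `CC(=O)Oc1cccc(-[c:5]2[n:9][s:2][c:7](=O)[o:8]2)c1>>CC(=O)Oc1cccc([C:5]#[N+:9][S-:2])c1.O=[C:7]=[O:8]`.

As drawn, from left to right, this step is a loss of carbon dioxide from a 1,3,4-oxathiazol-2-one to a nitrile sulfide.

What is the molecule on the left? It is one neutral molecule with two rings joined by a single bond: a benzene ring and a heterocycle. The heterocycle is five-membered. Its atoms run from C5 to N9, on to S2, on to C7, on to O8 and back to C5.

What sits at the reacting atoms? C5 bears the benzene ring, which has an acetate ester group attached through its oxygen at the meta position. C7 bears a carbonyl oxygen outside the ring. S2 and O8 have no substituents; each has just its two ring neighbours.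

What stands on the right? There are two separate molecules. Cutting the ring at the two bonds named above puts C5, N9 and S2 in one fragment and C7 and O8 in the other. The first fragment is the nitrile sulfide, an open chain in which C5 is joined to N9 and N9 to S2, with a formal positive charge on N9 and a formal negative charge on S2. The second is carbon dioxide, in which C7 stands between O8 and the carbonyl oxygen.

Which bonds are new? No pair of atoms that is unbonded on the left is bonded on the right. C5-N9 rises to a triple bond. C7-O8 rises to a double bond.

Electronic energies in the gas phase are used throughout; by reaction energy is meant the difference between the separate, relaxed molecules of the two sides; one set of geometries, optimised at B3LYP-D3(BJ)/def2-SVP, serves both levels. For this step the calculation gives a reaction energy of 17.4 kcal/mol at M06-2X/def2-TZVP and of 22.1 kcal/mol at ωB97M-V/def2-TZVP: a shift of +4.7 kcal/mol. For this class (261 counted steps), shifts run from +4.4 kcal/mol to +5.0 kcal/mol in eight cases of ten, with a median of +4.7 kcal/mol; this step, one of those counted, lies inside that span. On a further step of the class, add 4.7 kcal/mol to its reaction energy at M06-2X/def2-TZVP to estimate the one at ωB97M-V/def2-TZVP; 0.3 kcal/mol is the margin, that span's farthest reach from its median; that margin is on the change of level alone. On this step 17.4 kcal/mol plus 4.7 kcal/mol gives 22.1 kcal/mol, which is the value computed at ωB97M-V/def2-TZVP to the tenth.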